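Bonds to track in `CC[C@@H]1[C@@H](C)[C@H:9]2[C:6](=O)[O:7][C@@H:3]1[CH:5]=[CH:4]2>>O=[C:6]=[O:7].CC[C@@H]1[C@@H](C)[CH:9]=[CH:4][CH:5]=[CH:3]1`: two break, C9-C6 and C3-O7. Also to track: C9-C4 and C5-C3 rise to double bonds, C4-C5 drops to a single bond, and O7-C6 rises to a double bond. In the drawn reactant, three bridges link C9 and C3: one holds C6 with its carbonyl oxygen and O7, another holds C4 and C5, and the third holds the carbons that bear the ethyl and methyl groups. The ethyl group stands on the ring carbon bonded to C3, the methyl group on the ring carbon bonded to C9. What stays behind is a six-membered carbon ring with two double bonds.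

As drawn, from left to right, this step is a retro-Diels-Alder loss of carbon dioxide from the bicyclic adduct of a 2-pyrone and an alkene.

The saddle point and the minima on both sides were optimised at B3LYP-D3(BJ)/def2-SVP in gas phase, and every other level is a single point on those structures. Open questions for later me: what does each other level do to the barrier, how high is the barrier at each one, and which sign does the reaction energy take at each? Convention first: unless something else is named, an energy here is an electronic energy at B3LYP-D3(BJ)/def2-SVP in the gas phase, and a barrier is counted from the reactant at its lowest located minimum.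

Shifts, then. Start in the same basis set: going from B3LYP-D3(BJ)/def2-SVP to B3LYP/def2-SVP//B3LYP-D3(BJ)/def2-SVP, in electronic energy in the gas phase, moves the barrier, counted from the reactant at its lowest located minimum, by 0.0 kcal/mol, which counts as about the same. Staying in that basis set, next: going from B3LYP-D3(BJ)/def2-SVP to PBE0-D3(BJ)/def2-SVP//B3LYP-D3(BJ)/def2-SVP, in electronic energy in the gas phase, raises the barrier, counted from the reactant at its lowest located minimum, by 5.4 kcal/mol. Once more in that basis set: going from B3LYP-D3(BJ)/def2-SVP to ωB97X-D/def2-SVP//B3LYP-D3(BJ)/def2-SVP, in electronic energy in the gas phase, raises the barrier, counted from the reactant at its lowest located minimum, by 7.3 kcal/mol. Now a second basis set enters: going from B3LYP-D3(BJ)/def2-SVP to ωB97X-D/6-311+G(d,p)//B3LYP-D3(BJ)/def2-SVP, in electronic energy in the gas phase, raises the barrier, counted from the reactant at its lowest located minimum, by 4.0 kcal/mol. Finally, one more name: going from B3LYP-D3(BJ)/def2-SVP to M06-2X/def2-TZVP//B3LYP-D3(BJ)/def2-SVP, in electronic energy in the gas phase, raises the barrier, counted from the reactant at its lowest located minimum, by 7.4 kcal/mol.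

The barriers themselves, in the same order. For the saddle point as optimised, the calculation arrives at a barrier of 32.0 kcal/mol at B3LYP-D3(BJ)/def2-SVP in the gas phase, in electronic energy, above the reactant at its lowest located minimum. First on the list of single points stands a barrier of 32.0 kcal/mol at B3LYP/def2-SVP//B3LYP-D3(BJ)/def2-SVP in the gas phase, in electronic energy, above the reactant at its lowest located minimum. Next comes a barrier of 37.4 kcal/mol at PBE0-D3(BJ)/def2-SVP//B3LYP-D3(BJ)/def2-SVP in the gas phase, in electronic energy, above the reactant at its lowest located minimum. Then there is a barrier of 39.3 kcal/mol at ωB97X-D/def2-SVP//B3LYP-D3(BJ)/def2-SVP in the gas phase, in electronic energy, above the reactant at its lowest located minimum. The second basis set brings a barrier of 36.0 kcal/mol at ωB97X-D/6-311+G(d,p)//B3LYP-D3(BJ)/def2-SVP in the gas phase, in electronic energy, above the reactant at its lowest located minimum. The final entry is a barrier of 39.4 kcal/mol at M06-2X/def2-TZVP//B3LYP-D3(BJ)/def2-SVP in the gas phase, in electronic energy, above the reactant at its lowest located minimum.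

Now the two ends of the step, with `CC[C@@H]1[C@@H](C)[C@@H]2C=C[C@H]1OC2=O` on one side and `O=C=O` and `CC[C@H]1C=CC=C[C@@H]1C` on the other. The calculation starts from a reaction energy of -1.6 kcal/mol at B3LYP-D3(BJ)/def2-SVP in the gas phase, in electronic energy, between the separate, relaxed molecules of the two sides. Beside it stands a reaction energy of -6.8 kcal/mol at B3LYP/def2-SVP//B3LYP-D3(BJ)/def2-SVP in the gas phase, in electronic energy, between the separate, relaxed molecules of the two sides. Next comes a reaction energy of 5.8 kcal/mol at PBE0-D3(BJ)/def2-SVP//B3LYP-D3(BJ)/def2-SVP in the gas phase, in electronic energy, between the separate, relaxed molecules of the two sides. Then there is a reaction energy of 1.9 kcal/mol at ωB97X-D/def2-SVP//B3LYP-D3(BJ)/def2-SVP in the gas phase, in electronic energy, between the separate, relaxed molecules of the two sides. The second basis set brings a reaction energy of -2.6 kcal/mol at ωB97X-D/6-311+G(d,p)//B3LYP-D3(BJ)/def2-SVP in the gas phase, in electronic energy, between the separate, relaxed molecules of the two sides. The final entry is a reaction energy of -1.2 kcal/mol at M06-2X/def2-TZVP//B3LYP-D3(BJ)/def2-SVP in the gas phase, in electronic energy, between the separate, relaxed molecules of the two sides.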